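`CN1[CH2:3][C:8](Br)=[C:5](C)[CH2:7]1`

The ring has five atoms, and its nitrogen carries a methyl group. That nitrogen is bonded to C3 and C7. C3 bears H3 and C7 bears H7. Next to C3 stands C8, which carries the bromine, and next to C7 stands C5, which carries a methyl group. A double bond joins C8 and C5.

The step as drawn is `CN1[CH2:3][C:8](Br)=[C:5](C)[CH2:7]1>>Cn1[cH:3][c:8](Br)[c:5](C)[cH:7]1.[H][H]`.

The step drawn here, read from left to right, is a loss of dihydrogen from a five-membered ring (a 1,4-elimination across the ring).

Read from the two sides of the arrow, H3-C3 breaks, C7-H7 breaks and H3-H7 forms. In the drawn ring, C3-C8 rises to a double bond, C5-C7 rises to a double bond, and C8-C5 drops to a single bond.

What would one expect from the structures alone? The forecaster reasoned that the step needed no second molecule, so that both carbon-hydrogen bonds would lengthen and H3-H7 would form in one motion. The forecaster concluded that the path would run in one stage.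

The forecaster reasoned that two carbon-hydrogen bonds would have to be largely broken before the hydrogen-hydrogen bond and the ring's new bonding were complete. It expected the ring's new bonding to pay back part of that cost at the saddle point. The forecaster argued that a large driving force would keep the transition state from being late. It expected a central transition state. The forecaster reasoned that the bromine on C8 would polarize C3 and loosen H3. It expected H3-C3 to change before H3-H7.

What are the yardsticks for all that comes next? Barriers are counted from the minimum at the reactant end of the path; unless something else is named they are given in electronic energy, in the gas phase, at B3LYP-D3(BJ)/def2-SVP. Bond orders are Wiberg bond orders in the IAO basis.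

In how many stages do the bonds change? The blind forecast that the path would run in one stage holds: along the path the bonds change in one stage.

What sequence do H3-C3, C7-H7 and H3-H7 keep along the path? The forecast that H3-C3 would change before H3-H7 along the path does not hold: along the path H3-C3 and H3-H7 change together. Along the path C7-H7 and H3-C3 change together, and along the path C7-H7 and H3-H7 change together.

Where does the transition state lie? The transition state lies at 36% of the stretch of the path in which the bonds change. The blind forecast that the transition state would be central holds: judged by how far the bond changes have come at the transition state, 46% on average (under 40% early, over 60% late), the transition state is central; the per cent of the stretch says where it lies on the way, which is another measure. The atoms to look at there are H3 and H7, with C3 and C7 still holding them: 36% into the stretch of the path in which the bonds change, the electronic energy at B3LYP-D3(BJ)/def2-SVP in the gas phase stands at 47.5 kcal/mol above the minimum at the reactant end of the path; H3-H7 is 1.10 Å long (bond order 0.41), H3-C3 is 1.50 Å long (0.47), C7-H7 is 1.52 Å long (0.47).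

How high is the climb? The calculation finds a barrier in electronic energy above the minimum at the reactant end of the path at ωB97M-V/def2-TZVP//B3LYP-D3(BJ)/def2-SVP in the gas phase that comes to 50.1 kcal/mol. Beside it stands a barrier in electronic energy above the minimum at the reactant end of the path at B3LYP-D3(BJ)/def2-SVP in the gas phase that comes to 47.5 kcal/mol. The blind forecast of 43.0 kcal/mol for the barrier in electronic energy above the minimum at the reactant end of the path at B3LYP-D3(BJ)/def2-SVP in the gas phase lies 4.5 kcal/mol under the calculated value.

Then the eye turns to H3-H7, with H3-C3 and C7-H7 beside it: 99% into the stretch of the path in which the bonds change, the electronic energy at B3LYP-D3(BJ)/def2-SVP in the gas phase stands at 17.7 kcal/mol above the minimum at the reactant end of the path; H3-H7 is 0.77 Å long (bond order 0.93), H3-C3 is 2.15 Å long (0.04), C7-H7 is 2.15 Å long (0.04). The point at 99% of that stretch is not the path's end: its energy stands 11.5 kcal/mol above the minimum at the product end of the path. The step as a whole carries a reaction energy of 6.2 kcal/mol in electronic energy between the minima at the two ends of the path at B3LYP-D3(BJ)/def2-SVP in the gas phase. At this level the step is uphill in electronic energy, so the forecaster's guess of a large driving force does not hold.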